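`N#C[c:3]1[n:6][n:5](C2CC2)[c:1](=O)[o:8]1`

What sits on the reacting atoms? The ring has five atoms. It carries a cyano group on C3, a cyclopropyl group on N5 and an exocyclic oxygen on C1, while O8 links C1 to C3 and N6 stands between C3 and N5. Written out with labels on the reacting atoms, the step is `N#C[c:3]1[n:6][n:5](C2CC2)[c:1](=O)[o:8]1>>N#C[C:3]#[N+:6][N-:5]C1CC1.O=[C:1]=[O:8]`. The step drawn here, read from left to right, is a loss of carbon dioxide from a 1,3,4-oxadiazol-2(3H)-one to a nitrile imine.

Two bonds break in the drawing, C3-O8 and N5-C1. The product side shows a triple bond between C3 and N6, a double bond between C1 and O8, a positive formal charge on N6 and a negative one on N5. C3 keeps its cyano group and N5 keeps its cyclopropyl group.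

A careful reader of any barrier has questions to settle. Which structures does the energy stand on? How high is the saddle point? How much of that figure belongs to the level used? The structures come first: the saddle point and the minima on both sides were optimised at B3LYP-D3(BJ)/def2-SVP, and each other level here is a single point on those structures.

The terms need fixing before any energy can be trusted. What follows is electronic energy at B3LYP-D3(BJ)/def2-SVP in the gas phase, with each barrier counted from the reactant at its lowest located minimum, wherever nothing else is named. What, then, does the step cost at the level of the structures themselves? The calculation finds a 55.1 kcal/mol barrier at B3LYP-D3(BJ)/def2-SVP in the gas phase, in electronic energy, above the reactant at its lowest located minimum.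

What happens when the functional stays and the basis set changes? That single point yields a 52.6 kcal/mol barrier at B3LYP-D3(BJ)/def2-TZVP//B3LYP-D3(BJ)/def2-SVP in the gas phase, in electronic energy, above the reactant at its lowest located minimum. And with other functionals on that basis set? The next single point brings a 61.1 kcal/mol barrier at PBE0-D3(BJ)/def2-TZVP//B3LYP-D3(BJ)/def2-SVP in the gas phase, in electronic energy, above the reactant at its lowest located minimum. The third single point brings a 64.7 kcal/mol barrier at ωB97M-V/def2-TZVP//B3LYP-D3(BJ)/def2-SVP in the gas phase, in electronic energy, above the reactant at its lowest located minimum.

The far end of the step deserves the same questioning: what separates the two sides once the products have parted and relaxed? At the level of the structures, the step carries a reaction energy of 37.6 kcal/mol at B3LYP-D3(BJ)/def2-SVP in the gas phase, in electronic energy, between the separate, relaxed molecules of the two sides. From the first single point comes a reaction energy of 30.7 kcal/mol at B3LYP-D3(BJ)/def2-TZVP//B3LYP-D3(BJ)/def2-SVP in the gas phase, in electronic energy, between the separate, relaxed molecules of the two sides. The second single point assigns a reaction energy of 40.5 kcal/mol at PBE0-D3(BJ)/def2-TZVP//B3LYP-D3(BJ)/def2-SVP in the gas phase, in electronic energy, between the separate, relaxed molecules of the two sides. The third assigns a reaction energy of 43.6 kcal/mol at ωB97M-V/def2-TZVP//B3LYP-D3(BJ)/def2-SVP in the gas phase, in electronic energy, between the separate, relaxed molecules of the two sides.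

One question remains for the saddle point: how far, and in which direction, does each barrier stand from the reference? With B3LYP-D3(BJ)/def2-SVP as the reference, B3LYP-D3(BJ)/def2-TZVP//B3LYP-D3(BJ)/def2-SVP gives a barrier, counted from the reactant at its lowest located minimum, that is 2.5 kcal/mol lower, in electronic energy in the gas phase. Now the second single point: with B3LYP-D3(BJ)/def2-SVP as the reference, PBE0-D3(BJ)/def2-TZVP//B3LYP-D3(BJ)/def2-SVP gives a barrier, counted from the reactant at its lowest located minimum, that is 6.0 kcal/mol higher, in electronic energy in the gas phase. For the third, with B3LYP-D3(BJ)/def2-SVP as the reference, ωB97M-V/def2-TZVP//B3LYP-D3(BJ)/def2-SVP gives a barrier, counted from the reactant at its lowest located minimum, that is 9.6 kcal/mol higher, in electronic energy in the gas phase.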